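Which bonds have to be made and broken in `C[BH-:3](C)[N+:1](C1OCCO1)=[C:9](C)C>>C[B:3](C)[N:1](C1OCCO1)[CH:9](C)C`? H3-C9 forms and B3-H3 breaks. C9-N1 drops to a single bond in the same step.

As drawn, from left to right, this step is a hydride shift from boron to carbon in the Lewis adduct of a borane and an imine. The step starts from the Lewis adduct of the borane and the imine, and the B-N bond stays; the saddle point and the path are computed here for that adduct alone, in the gas phase.

What sits at the reacting atoms in the reactant, `C[BH-:3](C)[N+:1](=[C:9](C)C)C1OCCO1`? B3 carries a formal negative charge and is bonded to two methyl groups, to H3 and to N1. H3 is the one hydrogen on B3. N1 carries a formal positive charge and is double-bonded to C9. C9 bears two methyl groups and no hydrogen. The third substituent on N1 is a five-membered ring of three carbons and two oxygens, attached through the ring carbon that lies between the two oxygens. That ring carbon bears one hydrogen.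

What is new in the product, `C[B:3](C)[N:1]([CH:9](C)C)C1OCCO1`? C9 now bears the former H3 and has four single bonds. B3 now bears no hydrogen, and B3 and N1 carry no formal charge.

On geometries from B3LYP-D3(BJ)/def2-SVP throughout: electronic energies in the gas phase, with barriers from the reactant at its lowest located minimum. This step's barrier is 18.9 kcal/mol at B3LYP-D3(BJ)/def2-SVP and 19.2 kcal/mol at B3LYP-D3(BJ)/def2-TZVP: it moves by +0.3 kcal/mol. Among the 108 steps of its class computed alike the median move is +0.3 kcal/mol; between -0.4 kcal/mol and +0.7 kcal/mol lie eight of ten: this step lies inside that span. Little comes from the class's median move, +0.3 kcal/mol, so look to the allowance; for a next step computed alike, put the B3LYP-D3(BJ)/def2-TZVP barrier at the B3LYP-D3(BJ)/def2-SVP barrier plus the class's median, allowance 0.7 kcal/mol: no fewer than eight of ten counted steps lay within the allowance. Before anything is added, this step's two barriers stand 0.3 kcal/mol apart; adding the median gives 19.2 kcal/mol and leaves 0.0 kcal/mol: within the allowance. This step is one of the 108 steps counted.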